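I start with the groups on the four reacting carbons in `[H]/N=[C:3](N)\[CH:6]=[C:9](\C)[C:7](C)=O>>[H]/N=[C:3](/N)[C:7](C)=O.C[C:9]#[CH:6]`. Sorted by what happens to the bonds, this step stands with steps that start from one molecule, from a public data set, recomputed at one level, in which likewise a carbon-carbon bond forms, two carbon-carbon bonds break and a carbon-carbon double bond becomes a triple bond. The class takes in which changing bonds share an atom and leaves out all else in a structure; in size the members go up to 10 non-hydrogen atoms.

The starting material is one open-chain molecule, and its four reacting atoms lie in a row: C3, C6, C9, C7. C3 is an amidine carbon: it has a double bond to a nitrogen that carries one hydrogen, a single bond to an amino group, and a single bond to C6. C6 is an alkene carbon with one hydrogen. C9, at the other end of that double bond, carries a methyl group and is joined to C7. C7 is a ketone carbon, with its oxygen and a methyl group of its own.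

C7-C3 forms, a new bond between the ketone carbon and the amidine carbon. C7-C9 breaks, and C3-C6 breaks, leaving two molecules. C9-C6 rises to a triple bond. At the saddle point the reacting atoms form a ring of four atoms, C3, C6, C9 and C7. One product is propyne, `[CH:6]#[C:9]C`, with the new triple bond between the methyl-bearing C9 and C6, which bears a hydrogen. The other is `[H]/N=[C:3](/N)[C:7](C)=O`, in which the amidine carbon C3 now bears the acetyl group directly.

Measured from the minimum at the reactant end of the path, the two barriers share one level, B3LYP-D3(BJ)/def2-SVP in the gas phase, which also gave geometries and harmonic frequencies; in this class one molecule passes through the saddle point. Vibrations keep half a quantum each even at absolute zero: the zero-point energy; its change on the way to the saddle point goes into the barrier. With zero-point energy the barrier of this step reads 96.2 kcal/mol, in electronic energy 99.6 kcal/mol: they differ by the correction, -3.4 kcal/mol. 52 steps counted for the class: a median correction of -3.4 kcal/mol, four in five between -3.9 kcal/mol and -2.8 kcal/mol; this step's correction lies inside that range. With 3.4 kcal/mol taken off, the electronic barrier met the barrier with zero-point energy within 0.6 kcal/mol in at least four of five counted steps; the same serves for a further step of the class. For this step the median correction gives 96.2 kcal/mol, the computed barrier 96.2 kcal/mol: a gap of 0.0 kcal/mol, inside the margin.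

How often such an estimate holds was counted on some computed cases of the class; for further cases it may hold less often.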